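`c1[cH:9][c:7](-[c:6]2[c:4]3[CH2:5]C[C@@H](c3cc[cH:1]2)O)[c:3]([Cl:2])c(C(=O)Nc2ccc(CNCCNC(C)=O)cn2)c1`

The part that moves in this molecule is the bond C6-C7, which ties a chlorinated benzene ring to the benzene ring of an indane bearing a hydroxyl group.

`c1[cH:9][c:7](-[c:6]2[c:4]3[CH2:5]C[C@@H](c3cc[cH:1]2)O)[c:3]([Cl:2])c(C(=O)Nc2ccc(CNCCNC(C)=O)cn2)c1`

The step is the passage of two linked aromatic rings through one plane. An amide on the chlorinated ring sits beside C3 and leads to a pyridine ring, whose far side carries a chain ending in another amide. The source of both geometries and energies is OrbMol v2, which is a neural network potential. Of the four atoms beside the axis, C3 bears a chlorine, C9 bears a hydrogen, C4 belongs to a fused ring and C1 bears a hydrogen. The carbon that holds H5 is bonded directly to C4 and belongs to the five-membered ring, and the hydroxyl group sits on the carbon of that ring attached to the other fusion atom. In the flat form C4 lines up with C9, and C1 with C3. A second flat form, C4 beside C3, was left out.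

The forecast came first, from the drawing alone. The forecaster took this passage as the cheaper one, reasoning that the other route pressed the chlorine straight against the ring methylene. Even so, the forecaster saw both sides of the axis meeting at once and judged that the central bond had to stretch and the rings had to bend, while the conjugation gained in the plane repaid only a little of that. The barrier was then set somewhat below that of a comparable open biaryl with a chlorine and a free methyl, as the five-membered ring opened the outer angle at C4 and pulled the methylene back from the axis. Against that, the amide carbonyl next to C3 was thought to buttress the chlorine toward H1 and add a little. The hydroxyl and the distant amide tail were given almost no direct role. The start was pictured as strongly twisted but not perpendicular, with the splayed methylene leaving some residual conjugation.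

Here is what the calculation gave for this passage. Energies are gas-phase electronic energy, counted from the first minimum. The path passes over a saddle point 16.5 kcal/mol above the start. The path began from one initial conformer. For the barrier the forecast came to 14.0 kcal/mol, 2.5 kcal/mol too low. The step ends 1.3 kcal/mol above its start. Beyond the top lies a return barrier of 15.2 kcal/mol.

The geometry along the path comes next, starting with the two ring planes. The angle between the two ring planes moves from about 70° through 3° at the top of the barrier to about 75°. On the twist at the start the forecaster named 64°, which is about 6° too narrow. The dihedral angle C4-C6-C7-C3 measures 177° at the top of the barrier. The atoms at the edges of the rings follow. At the top of the barrier, where C4 meets C9, H5···H9 is down to 1.83 Å. At the top of the barrier, where C1 meets C3, H1···Cl2 is down to 2.21 Å. The last two readings concern the central bond and the angle beside it. C6-C7 is 1.49 Å in the starting form, 1.51 Å at the top of the barrier and 1.49 Å in the final form. The angle C4-C6-C7 runs from 121° in the starting form to 124° at the top of the barrier and to 121° in the final form. The potential imitates ωB97M-V in def2-TZVPD.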